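`C[CH2:6][OH:5].COC(=O)C[C@H](C)[CH:8]=[O:9]>>C[CH:6]=[O:5].COC(=O)C[C@H](C)[CH2:8][OH:9]`

`C[CH2:6][OH:5].C[C@@H](Cl)[CH:8]=[O:9]>>C[CH:6]=[O:5].C[C@@H](Cl)[CH2:8][OH:9]`

Taken from left to right as drawn, the one reaction is an uncatalysed transfer of two hydrogens from an alcohol to a carbonyl group and so is the other.

The single change between the two structures is one group on the aldehyde: the chloro member has a chlorine atom where the (methoxycarbonyl)methyl member has a methylene carbon carrying a methyl ester. On the left-hand side of each reaction stand ethanol and that aldehyde, with C8 as the aldehyde carbon and O9 as its oxygen. On the right-hand side stand acetaldehyde and a primary alcohol, with O9 now the hydroxyl oxygen on C8. H6-C8 and H5-O9 are the new bonds of the right-hand side. H6-C6 and O5-H5 are lost. C6-O5 rises to a double bond. C8-O9 drops to a single bond. All of this is common to both members.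

The changed group sits next to a reacting atom, on the carbon joined to C8, and it has that place on both sides of the reaction. In the chloro member the chlorine atom stands two bonds from C8. In the (methoxycarbonyl)methyl member the methylene carbon stands two bonds from C8 and the ester carbon three. C6 and O5 belong to the other molecule on both sides.

The same structures, those optimised at B3LYP-D3(BJ)/def2-SVP, are used at both levels; gas phase and electronic energy are common to the four reaction energies; both reaction energies are defined alike: the difference between the separate, relaxed molecules of the two sides, with the left-hand side subtracted; a difference of 1.0 kcal/mol or less is too close to call; above that, the lower reaction energy is the more negative or less positive one.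

The (methoxycarbonyl)methyl member has a reaction energy of -3.4 kcal/mol at B3LYP-D3(BJ)/def2-SVP, the chloro member one of -4.9 kcal/mol; the chloro member's reaction energy is the lower of the two, by 1.5 kcal/mol.

For the reaction energy at B3LYP-D3(BJ)/def2-TZVP the calculation returns -1.8 kcal/mol for the (methoxycarbonyl)methyl member and -4.3 kcal/mol for the chloro member; the two differ by 2.5 kcal/mol, with the chloro member the lower.

On paper, the chloro member's reaction forwards and the (methoxycarbonyl)methyl member's backwards add up to an exchange, whose energy is the chloro member's reaction energy less the (methoxycarbonyl)methyl member's.

On going from B3LYP-D3(BJ)/def2-SVP to B3LYP-D3(BJ)/def2-TZVP the reaction energy of the (methoxycarbonyl)methyl member shifts by +1.6 kcal/mol, the one of the chloro member by +0.6 kcal/mol; the difference was -1.5 kcal/mol and becomes -2.5 kcal/mol: a change of 1.0 kcal/mol.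

In this class, where 249 pairs of 225 reactions are counted, the median sizes are 1.0 kcal/mol for the shift of a reaction energy and 0.4 kcal/mol for the change of a difference; in eight pairs out of ten the change stays at 0.8 kcal/mol or less; a lower member is named at B3LYP-D3(BJ)/def2-SVP in 157 pairs; at B3LYP-D3(BJ)/def2-TZVP that member stays lower in 146, gives way in none, and the call is too close in 11; this pair was itself counted.

Looking ahead to the next pair of this class, the difference at B3LYP-D3(BJ)/def2-SVP is kept as the estimate at B3LYP-D3(BJ)/def2-TZVP, with 0.8 kcal/mol either way covering eight cases out of ten; of the 157 ranked pairs the ranking survives in 146; the 0.4 kcal/mol of a difference compares with 1.0 kcal/mol for a reaction energy on its own: at least double; whether either level is right in itself, these counts do not say.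

In this pair the difference changes by 1.0 kcal/mol, outside the rule's 0.8 kcal/mol; at B3LYP-D3(BJ)/def2-SVP as at B3LYP-D3(BJ)/def2-TZVP, the lower reaction energy belongs to the chloro member.

How often such an estimate holds was counted on some computed cases of the class; for further cases it may hold less often.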